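Six reacting atoms form the ring at the transition state; in `CC/[CH:8]=[CH:6]/[CH:2]=[CH2:5].FC[CH:7]=[O:9]>>CC[C@H:8]1[CH:6]=[CH:2][CH2:5][C@@H:7](CF)[O:9]1` they are C5, C2, C6, C8, O9 and C7. Two bonds form across that ring, C5-C7 and C8-O9. The drawn structures also demand a change inside it: C2-C6 rises to a double bond, while C2-C5, C6-C8 and C7-O9 drop to single bonds. Call this reaction the ethyl member.

The second reaction is `[CH2:5]=[CH:2][CH:6]=[CH2:8].FC[CH:7]=[O:9]>>FC[C@@H:7]1[CH2:5][CH:2]=[CH:6][CH2:8][O:9]1`, and its aldehyde partner is again `O=CCF`. Where the ethyl member carries its ethyl group on C8, this hydrogen member carries a hydrogen. The varied group therefore stands directly on an atom that gains a bond. What does that one change do to the barrier? And what, if anything, differs among the reacting atoms at the transition state?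

Any answer needs its terms fixed: energies are given in electronic energy at ωB97M-V/def2-TZVP//B3LYP-D3(BJ)/def2-SVP in the gas phase and a barrier is counted from the separated molecules, unless something else is named. How high is each barrier, then? From the hydrogen member to the ethyl member the barrier in electronic energy above the separated molecules at ωB97M-V/def2-TZVP//B3LYP-D3(BJ)/def2-SVP in the gas phase goes down by 3.3 kcal/mol, from 22.3 kcal/mol to 19.0 kcal/mol.

A barrier by itself leaves the reacting atoms unexamined, and they are the next thing to inspect. Bond orders are Wiberg bond orders in the IAO basis and charges are IAO charges, at B3LYP-D3(BJ)/def2-SVP. The group sits on C8, and C8-O9 is the bond to question now. What charge does its carbon end carry? The charge on C8 at the transition state of the ethyl member, 0.03 e, is more positive than that at the transition state of the hydrogen member, -0.13 e. What about the oxygen end of the same bond? The charge on O9 at the transition state of the ethyl member, -0.48 e, is more negative than that at the transition state of the hydrogen member, -0.45 e.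

Next comes C5-C7, the other new bond, at the opposite side of the ring from the group. How far have the two forming bonds come, and what charges stand on the atoms of C5-C7? The two members are about the same in the mean share of their change in bond order that the two forming bonds have made, the charge on C5 and the charge on C7, all at the transition state.

That leaves the balance between the two forming bonds. How evenly do they change? The synchronicity at the transition state of the ethyl member, 0.79, is smaller than that at the transition state of the hydrogen member, 0.86.

Where does each reaction end? The reaction energy in electronic energy between the separate, relaxed molecules of the two sides at ωB97M-V/def2-TZVP//B3LYP-D3(BJ)/def2-SVP in the gas phase for the ethyl member, -31.6 kcal/mol, is lower than that for the hydrogen member, -29.8 kcal/mol.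

A careful reader still has one check to make. The barrier in electronic energy above the separated molecules at B3LYP-D3(BJ)/def2-SVP in the gas phase for the hydrogen member, 16.4 kcal/mol, is higher than that for the ethyl member, 13.4 kcal/mol.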